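`C[n:3]1[n:2][c:7](-c2ccccc2)[o:8][c:6]1=O`

Two ring bonds have to break in every member of this series, C7-O8 and N3-C6, and none has to form. C6-O8 rises to a double bond and C7-N2 rises to a triple bond as drawn, and the ring opens into two fragments. For the phenyl member the change is written `C[n:3]1[n:2][c:7](-c2ccccc2)[o:8][c:6]1=O>>C[N-:3][N+:2]#[C:7]c1ccccc1.O=[C:6]=[O:8]`. The reactant `C[n:3]1[n:2][c:7](-c2ccccc2)[o:8][c:6]1=O` is a five-membered ring of two nitrogen atoms, one oxygen atom and two carbon atoms, with a carbonyl oxygen on one of the carbons and a methyl group on one of the nitrogens. One fragment is carbon dioxide, `O=[C:6]=[O:8]`, built from C6, O8 and the carbonyl oxygen. The other is the open chain `C[N-:3][N+:2]#[C:7]c1ccccc1`, with the methyl group and a negative charge on N3, a positive charge on N2, and the varied group on C7.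

Three questions are open. How high is the barrier to this loss of carbon dioxide? Which other quantity changes from member to member along with it? How far has each breaking bond come at the transition state?

The members differ in the group on C7 alone. C7 is one end of the breaking bond C7-O8 and is also bonded to N2, and the varied group stands directly on it. N3 and C6 each stand two bonds from C7. As drawn, the members form two groups. In `C[n:3]1[n:2][c:7](-c2ccccc2)[o:8][c:6]1=O`, `C[n:3]1[n:2][c:7](-c2ccc([N+](=O)[O-])cc2)[o:8][c:6]1=O` and `C[n:3]1[n:2][c:7](-c2c(F)c(F)c(F)c(F)c2F)[o:8][c:6]1=O`, C7 carries a benzene ring through one of its carbons. These three differ in what that ring bears: hydrogen alone in phenyl, a nitro group on the ring carbon opposite the point of attachment in 4-nitrophenyl, and fluorine on all five remaining ring carbons in pentafluorophenyl, two of these fluorines standing on the carbons next to the point of attachment. In `C[n:3]1[n:2][c:7](C(C)(C)C)[o:8][c:6]1=O`, the tert-butyl member, C7 carries a saturated carbon bearing three methyl groups.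

The barrier is the number to settle next. What follows is electronic energy at ωB97M-V/def2-TZVP on geometries from B3LYP-D3(BJ)/def2-SVP in the gas phase wherever nothing else is named, with each barrier counted from the minimum at the reactant end of the path. The members line up, in rising order of the barrier in electronic energy above the minimum at the reactant end of the path at ωB97M-V/def2-TZVP//B3LYP-D3(BJ)/def2-SVP in the gas phase: the tert-butyl member, 58.6 kcal/mol, and the pentafluorophenyl member, 59.5 kcal/mol, about the same; the phenyl member, 60.6 kcal/mol; the 4-nitrophenyl member, 62.7 kcal/mol. The spread across the series is a range of 4.1 kcal/mol between the lowest and the highest value of the barrier in electronic energy above the minimum at the reactant end of the path at ωB97M-V/def2-TZVP//B3LYP-D3(BJ)/def2-SVP in the gas phase in the series.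

How much does the whole ring opening cost for each member? In rising order of the reaction energy in electronic energy between the minima at the two ends of the path at ωB97M-V/def2-TZVP//B3LYP-D3(BJ)/def2-SVP in the gas phase: the pentafluorophenyl member, 43.4 kcal/mol; the 4-nitrophenyl member, 48.9 kcal/mol, and the phenyl member, 49.2 kcal/mol, and the tert-butyl member, 49.5 kcal/mol, about the same.

What does the structure at the saddle point look like? By bond order is meant the Wiberg bond order in the IAO basis, at B3LYP-D3(BJ)/def2-SVP. The transition state is late in all four members. Which of the two breaking bonds has come further? At the transition state of the phenyl member, C7-O8 is further along than N3-C6. In numbers, C7-O8 has made 90% of its change in bond order at the transition state of the phenyl member, and N3-C6 has made 47% of its change in bond order. With the nitro group on the benzene ring, C7-O8 has made 88% of its change in bond order at the transition state of the 4-nitrophenyl member, and N3-C6 has made 49% of its change in bond order. The saturated group on C7 gives this picture: C7-O8 has made 92% of its change in bond order at the transition state of the tert-butyl member, and N3-C6 has made 49% of its change in bond order. With fluorine on the benzene ring, C7-O8 has made 89% of its change in bond order at the transition state of the pentafluorophenyl member, and N3-C6 has made 50% of its change in bond order.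

The breaking bonds also have lengths at the saddle point. For N3-C6 the optimised structures have an N3-C6 distance of 1.66 Å at the transition state of the phenyl member and an N3-C6 distance of 1.69 Å at the transition state of the 4-nitrophenyl member. The remaining two members carry an N3-C6 distance of 1.67 Å at the transition state of the tert-butyl member and an N3-C6 distance of 1.70 Å at the transition state of the pentafluorophenyl member. The members line up again for the other breaking bond, in rising order of the length of C7-O8 at the transition state: the pentafluorophenyl member, 2.42 Å, and the 4-nitrophenyl member, 2.44 Å, about the same; the phenyl member, 2.48 Å; the tert-butyl member, 2.56 Å.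

Does the C7-O8 distance at the transition state go along with the barrier?

Among the four members, in three of the four pairs that differ in both, the lower barrier in electronic energy above the minimum at the reactant end of the path at ωB97M-V/def2-TZVP//B3LYP-D3(BJ)/def2-SVP in the gas phase goes with the longer C7-O8 distance at the transition state, in the other one with the shorter; in one further pair the barrier differs though that distance does not.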